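The forecaster reasoned that an ethyl carbon would have to hop from a charged nitrogen to the oxide oxygen next door. I keep that thought and set the structures beside it.

The reactant is `[H]/N=C(/N)[N+:8](N)([O-:3])[CH2:4]C`. N8 carries a formal positive charge and O3 a formal negative one. C4 is the methylene carbon of the ethyl group, bonded to N8. The product is `[H]/N=C(/N)[N:8](N)[O:3][CH2:4]C`. There C4 sits on O3, and both formal charges are gone. Two bonds change. C4-N8 breaks. C4-O3 forms. N8 and O3 are bonded to each other in both drawings, so the three reacting atoms make a ring of three at the saddle point.

Now the forecaster's chain of thought. The forecaster pictured C4 bridging the two neighbouring atoms, and it reasoned that both partial bonds would be stretched by roughly equal amounts. It thought the loss of the formal charges should put the product below the reactant, and it reasoned that this would pull the transition state toward the reactant side. The forecaster held that the tight three-atom geometry would hold it near the middle, so its guess was central. On the barrier, the forecaster argued that a primary carbon would carry partial cationic character poorly. It reasoned that bonding to two adjacent atoms at once should cost much in angle, and it expected the favourable reaction energy to offset that only in part.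

I turn to the calculation, geometry first. The calculation gives 2.02 Å for C4-O3 and 1.95 Å for C4-N8 at the transition state. For what lies behind these lengths I need a convention: the charges are IAO charges and the bond orders are of Wiberg's kind, in the IAO basis, at B3LYP-D3(BJ)/def2-SVP on the data set's geometries. With that fixed, the calculation gives a bond order of 0.36 for C4-O3 at the transition state and a bond order of 0.39 for C4-N8. On how far each has come: C4-O3 has made 34% of its change in bond order, and C4-N8 has made 58% of its change in bond order. C4-N8 is further along than C4-O3 at the transition state. On average the two forming and breaking bonds stand at 46% of their change in bond order at the transition state. The charges come next. The calculation finds N8 with a charge of 0.08 e, C4 with a charge of 0.01 e and O3 with a charge of -0.61 e.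

Now the energies. One statement ahead of them: energies are given in electronic energy at B3LYP-D3/TZVP in the gas phase, unless something else is named, and a barrier is counted from the reactant as the data set optimised it on its own. The energies are the RGD1 data set's own, at B3LYP-D3/TZVP; the set assigned the saddle point to this reaction with a trained classifier and reports no path followed from it at a DFT level; bond orders and charges are ours, at B3LYP-D3(BJ)/def2-SVP on the data set's geometries. The calculation gives a barrier of 55.6 kcal/mol in electronic energy at B3LYP-D3/TZVP in the gas phase (above the reactant as the data set optimised it on its own). For the two sides of the step it gives a reaction energy of -13.0 kcal/mol in electronic energy at B3LYP-D3/TZVP in the gas phase (between the molecules of the two sides, each as the data set optimised it on its own). For the way back it gives a reverse barrier of 68.6 kcal/mol in electronic energy at B3LYP-D3/TZVP in the gas phase (above the product as the data set optimised it on its own).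

I go through the guesses one at a time. On the forming bond: the blind forecast of 2.00 Å for C4-O3 at the transition state came out 0.02 Å too short, which counts as a hit. On the breaking bond: the forecast of 2.05 Å for C4-N8 came out 0.10 Å too long, which counts as a hit. On the look of the saddle point: the blind forecast that the transition state would be central holds: the transition state is central. On the height: the blind forecast of 38.0 kcal/mol for the barrier in electronic energy at B3LYP-D3/TZVP in the gas phase (above the reactant as the data set optimised it on its own) came out 17.6 kcal/mol too low.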